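The bonds to make and break are named by the labels in this drawing: `[CH:2]#[N+:5][S-:1].C=CC(=O)[CH:3]=[CH2:9]>>C=CC(=O)[C@@H:3]1[S:1][N:5]=[CH:2][CH2:9]1`.

As drawn, from left to right, this step is a 1,3-dipolar cycloaddition of a nitrile sulfide to an alkene.

The nitrile sulfide `[CH:2]#[N+:5][S-:1]` is a chain of three heavy atoms: C2 carries one hydrogen and a triple bond to N5, N5 bears the formal plus charge, and S1 at the end bears the formal minus charge. Its partner `C=CC(=O)[CH:3]=[CH2:9]` is a ketone with a vinyl group on each side of the carbonyl carbon. In the vinyl group that reacts, C3 holds one hydrogen and is attached to the carbonyl carbon, and C9 is the methylene end. C2-C9 and S1-C3 are the new bonds, and no bond breaks outright. C2-N5 is drawn triple on the left and double on the right, and C9-C3 drops to a single bond. The product `C=CC(=O)[C@H:3]1[CH2:9][CH:2]=[N:5][S:1]1` is a neutral five-membered ring of sulfur, nitrogen and three carbons. C3 is a stereocentre bearing hydrogen, S1, C9 and the carbonyl carbon.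

The comparison is of electronic energies in the gas phase; reaction energies are differences between the separate, relaxed molecules of the two sides; the two levels differ in how the energy is computed, not in the structures: the geometries are those of B3LYP-D3(BJ)/def2-SVP. This step's reaction energy is -49.7 kcal/mol at M06-2X/def2-TZVP and -54.3 kcal/mol at ωB97M-V/def2-TZVP; that is a shift of -4.6 kcal/mol. Within the class, over 792 counted steps, the shift has its median at -6.0 kcal/mol; -6.6 kcal/mol to -5.3 kcal/mol holds eight of ten; this step, one of those counted, lies over that span. As to a further step of the class, the estimate of the reaction energy at ωB97M-V/def2-TZVP is the value at M06-2X/def2-TZVP less 6.0 kcal/mol, with a margin of 0.7 kcal/mol (how far that span reaches from its median); what the margin covers is the shift's spread among the counted steps, not the error of either level. Applied to this step, the rule turns -49.7 kcal/mol into -55.7 kcal/mol (less 6.0 kcal/mol); at ωB97M-V/def2-TZVP the calculation gives -54.3 kcal/mol, a gap of 1.4 kcal/mol, outside the margin.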